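Four bonds have to change between `[H]/[N:6]=[C:7](\N[C:8](=C)[CH2:4][NH2:9])C(C)C` and the two products `C=[C:8]1N[C:7]1(C(C)C)[NH2:6]` and `[NH:9]=[CH2:4]`: C7-C8 forms, N6-H9 forms, C4-C8 breaks, and N9-H9 breaks. In the reactant, C7 is the carbon of an amidine unit: it is doubly bonded to N6, singly bonded to the nitrogen that links it to C8, and it carries an isopropyl group. C8 is a vinylic carbon with a terminal methylene group, and it holds the aminomethyl arm made of C4 and N9. H9 is one of the hydrogens on N9. In the product, C7, C8 and the linking nitrogen make up a ring of three atoms, N6 is an amino group on C7, and the pair C4 and N9 has left as methanimine. The drawn structures show C7-N6 as a bond that drops to a single bond and C4-N9 as a bond that rises to a double bond. The reacting atoms H9, N6, C7, C8, C4 and N9 form a ring of six atoms at the saddle point.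

The structures leave several questions open. How long are the four forming and breaking bonds at the saddle point? Which of the two carbon-carbon changes has come further, the closure of the small ring or the release of the arm? Does the saddle point look like the reactant or like the products?

On the geometry, the calculation gives 2.02 Å for C7-C8 and 1.17 Å for N6-H9 and 2.35 Å for C4-C8 and 1.44 Å for N9-H9 at the transition state. For what comes next, the bond orders are of Wiberg's kind, in the IAO basis and the charges are IAO charges, at B3LYP-D3(BJ)/def2-SVP on the data set's geometries. On the two bonds at C8, the calculation finds that at the transition state, C4-C8 is further along than C7-C8: C4-C8 has made 65% of its change in bond order at the transition state, whereas C7-C8 has made 34% of its change in bond order. For the hydrogen transfer, the calculation gives an N6-H9 bond order of 0.57 and an N9-H9 bond order of 0.33. The two bonds that change their multiplicity show a C4-N9 bond order of 1.60 and a C7-N6 bond order of 1.45. Over the whole set, the four forming and breaking bonds have made 56% of their change in bond order on average, and by the calculation this is a central transition state.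

How high is the barrier, and how do the two sides compare? A convention is needed here: unless something else is named, an energy here is an electronic energy at B3LYP-D3/TZVP in the gas phase, and a barrier is counted from the reactant as the data set optimised it on its own. The RGD1 data set reports no path followed from this saddle point at a DFT level; it assigned the saddle point to this reaction with a trained classifier; the energies, at B3LYP-D3/TZVP, are the set's own, and the bond orders and charges are ours, at B3LYP-D3(BJ)/def2-SVP on the set's geometries. For the forward step the calculation gives a 90.1 kcal/mol barrier in electronic energy at B3LYP-D3/TZVP in the gas phase (above the reactant as the data set optimised it on its own). Between the two sides it gives a reaction energy in electronic energy at B3LYP-D3/TZVP in the gas phase (between the molecules of the two sides, each as the data set optimised it on its own) that comes to 53.9 kcal/mol. For the back reaction, in which methanimine adds to the three-membered ring, it gives a reverse barrier in electronic energy at B3LYP-D3/TZVP in the gas phase (above the separate products, each as the data set optimised it on its own) that comes to 36.2 kcal/mol.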